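`CC(N)[C:6](=[O:1])[CH:7](O)[OH:9]`

Read the groups off the drawing with me: you have a carbonyl carbon, C6, bonded to a carbon, C7, that bears two hydroxyl groups, `CC(N)[C:6](=[O:1])[CH:7](O)[OH:9]>>CC(N)[C:6]1([OH:9])[O:1][CH:7]1O`. This step is classed by the bonds that change in it: two carbon-oxygen bonds form, a carbon-oxygen bond breaks and a carbon-oxygen double bond becomes a single bond; the other members are steps that start from one molecule, taken from two public data sets and computed anew, that share this pattern. Of a structure only the changing bonds, and which of them have an atom in common, decide on membership; 10 non-hydrogen atoms is the largest member's size. What is the reactant, then? It is a ketone: C6 holds the double bond to O1, and its other neighbour is a carbon carrying a methyl group and an amino group. C7 holds the hydroxyl oxygen O9, a second hydroxyl group and one hydrogen. You are looking at a geminal diol carbon there. Where does O9 end up? On C6, with its hydrogen still attached: C7-O9 breaks and C6-O9 forms. And O1? C6-O1 drops to a single bond and C7-O1 forms. What you have now is an epoxide, a three-membered ring of C6, O1 and C7, in which C6 bears the hydroxyl group of O9 and the side chain with the amino group, while C7 bears the remaining hydroxyl group and the hydrogen. One level throughout, B3LYP-D3(BJ)/def2-SVP, gas phase, geometries and harmonic frequencies included; in this class one molecule passes through the saddle point; each barrier is taken from the minimum at the reactant end of the path. At absolute zero the vibrations still hold energy, the zero-point energy; its change up to the saddle point corrects the electronic barrier. With zero-point energy the barrier of this step reads 60.9 kcal/mol, in electronic energy 63.0 kcal/mol: they differ by the correction, -2.1 kcal/mol. Four in five of 65 counted steps of the class show a correction from -3.2 kcal/mol to -1.1 kcal/mol, median -1.8 kcal/mol; this step's correction lies inside that range. The rule to carry over: electronic barrier less 1.8 kcal/mol gives the barrier with zero-point energy, within 1.4 kcal/mol for at least four in five counted steps. 63.0 kcal/mol less 1.8 kcal/mol leaves 61.2 kcal/mol; computed: 60.9 kcal/mol; the gap, 0.3 kcal/mol, lies inside the margin.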